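In `c1ccc([C:3]#[N+:8][CH2-:5])cc1` a phenyl ring sits on C3, which is joined through N8 to the bare methylene end C5, and these two carbons are the reacting ends of the three-atom chain. In `C/[CH:6]=[CH:9]\C=O` a methyl group sits on C6 and a formyl group sits on C9, and the two carbons are joined by a double bond.

Two pairings of these ends are open. In `c1ccc([C:3]#[N+:8][CH2-:5])cc1.C/[CH:6]=[CH:9]\C=O>>C[C@H:6]1[C:3](c2ccccc2)=[N:8][CH2:5][C@H:9]1C=O` C3 bonds to C6 and C5 bonds to C9, which gives `C[C@H]1C(c2ccccc2)=NC[C@H]1C=O`. In `c1ccc([C:3]#[N+:8][CH2-:5])cc1.C/[CH:6]=[CH:9]\C=O>>C[C@H:6]1[CH2:5][N:8]=[C:3](c2ccccc2)[C@H:9]1C=O` C3 bonds to C9 and C5 bonds to C6, which gives `C[C@H:6]1[CH2:5][N:8]=[C:3](c2ccccc2)[C@H:9]1C=O`. Each product contains a five-membered ring of four carbons and one nitrogen. On either route C6-C9 drops to a single bond and C3-N8 drops from a triple to a double bond. C9 is the formyl-bearing carbon, and the routes take their names from its partner. The route with C5-C9 is the formyl-bearing carbon at unsubstituted carbon path, and the route with C3-C9 is the formyl-bearing carbon at substituted carbon path.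

The forecaster reasoned, probably mistakenly, that C5 would be the nucleophilic end and that C3 would be the less nucleophilic terminus; in a nitrile ylide like this one the nitrile carbon, C3, is usually the more nucleophilic end. It reasoned that C6 would be the electrophilic site of conjugate attack and that C9 would be far less electrophilic. The forecaster argued that joining C5 to C6 would leave an enolate-like fragment near the formyl group and that the small methylene end would meet the methyl-bearing carbon. The forecaster thought that the other pairing would force the phenyl-bearing C3 onto C6 and would bring the phenyl ring close to the methyl group. The forecaster expected that the formyl-bearing carbon at substituted carbon path would have the lower barrier.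

Unless the sentence names something else, read every energy as electronic energy at ωB97M-V/def2-TZVP on geometries from B3LYP-D3(BJ)/def2-SVP in the gas phase and every barrier as measured from the separated molecules. For the two barriers, the blind forecast that the formyl-bearing carbon at substituted carbon path would have the lower barrier does not hold: the barrier in electronic energy above the separated molecules at ωB97M-V/def2-TZVP//B3LYP-D3(BJ)/def2-SVP in the gas phase on the formyl-bearing carbon at substituted carbon path, 0.2 kcal/mol, and that on the formyl-bearing carbon at unsubstituted carbon path, 0.4 kcal/mol, are about the same.

The transition states can now be taken in turn. Both optimised structures are s-trans: the non-reacting carbonyl group on C9 has its oxygen on the side of its bond to C9 away from the double bond C6-C9. How far have the new bonds come at each saddle point? Bond orders are Wiberg bond orders in the IAO basis, at B3LYP-D3(BJ)/def2-SVP. Each route makes one bond to C6 and one bond to C9, and these are the bonds to read side by side. Along the route that joins C5 to C9, C3-C6 has made 26% of its change in bond order at the transition state of the formyl-bearing carbon at unsubstituted carbon path, and C5-C9 has made 14% of its change in bond order. On the alternative pairing, C3-C9 has made 15% of its change in bond order at the transition state of the formyl-bearing carbon at substituted carbon path, and C5-C6 has made 26% of its change in bond order. For the position along the path, the transition state is early in both paths. Setting the two saddle points side by side, the two paths are about the same in the mean share of their change in bond order that the two forming bonds have made and the synchronicity, all at the transition state.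

What separates the two barriers? In the calculation, the barrier in electronic energy above the separated molecules at ωB97M-V/def2-TZVP//B3LYP-D3(BJ)/def2-SVP in the gas phase of the formyl-bearing carbon at unsubstituted carbon path and that of the formyl-bearing carbon at substituted carbon path lie 0.2 kcal/mol apart, which counts as about the same. On these barriers, the formyl-bearing carbon at substituted carbon path and the formyl-bearing carbon at unsubstituted carbon path lie too close to name a winner. On the product side, the reaction energy in electronic energy between the separate, relaxed molecules of the two sides at ωB97M-V/def2-TZVP//B3LYP-D3(BJ)/def2-SVP in the gas phase on the formyl-bearing carbon at substituted carbon path, -75.4 kcal/mol, and that on the formyl-bearing carbon at unsubstituted carbon path, -75.5 kcal/mol, are about the same. A second pair of barriers stands beside these: the barrier in electronic energy above the separated molecules at B3LYP-D3(BJ)/def2-SVP in the gas phase on the formyl-bearing carbon at substituted carbon path, -3.1 kcal/mol, is lower than that on the formyl-bearing carbon at unsubstituted carbon path, -1.9 kcal/mol.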